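At first sight the forecaster judged that a great deal should happen in one motion here. The reaction as drawn is `N[CH:8](N)O.C/[N:4]=[CH:1]/[C-:2]=[NH2+:3]>>C[NH:4]/[CH:1]=[C:2](/[NH2:3])[C:8](N)(N)O`. Partner A is `C/[N:4]=[CH:1]/[C-:2]=[NH2+:3]`, which bears C1, C2, N3 and N4, and partner B is `N[CH:8](N)O`, which bears H8 and C8.

Reading the drawing atom by atom, C8 of partner B carries H8, two amino groups and a hydroxyl group. In partner A, N4 carries a methyl group and is doubly bonded to C1. C1 is joined to C2, which bears the formal negative charge, and N3 next to it bears the formal positive one. The product has no formal charges. In it, C8 is bonded to C2, the former H8 is bonded to N4, and the double bond is drawn between C1 and C2, while N4-C1 and C2-N3 have dropped from double to single bonds. So C8-C2 and N4-H8 are the two bonds that form, and C8-H8 is the one that breaks. The methyl group stays on N4, N3 stays on C2, and the two amino groups and the hydroxyl group stay on C8.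

The forecaster reasoned that H8 would leave C8 and land on N4 while C2 would capture C8. The forecaster pictured C8 as an incipient carbocation at that moment. The forecaster argued that the two amino groups and the hydroxyl group should push electrons into the breaking bond and should ease the departure of the hydrogen. N4 should be strongly basic, and C2 should be a soft, reactive carbon. The forecaster expected the charge separation of partner A to be quenched in the neutral product, and it reasoned that the step should run strongly downhill. From that the forecaster inferred a moderate barrier, since two heavy-atom partners would still have to align and a carbon-hydrogen bond would still have to stretch. The hydrogen was thought to stand roughly midway between C8 and N4 at the top of the climb. The new carbon-carbon bond should still be long at that point. The forecaster concluded that the transition state would be central.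

Now to the calculation. The level is ωB97M-V/def2-TZVP//B3LYP-D3(BJ)/def2-SVP in the gas phase and the energies are given in electronic energy, unless something else is named; a barrier is counted from the separated molecules. How high is the climb? In the calculation, keeping the structures of the saddle point and of the minima on both sides as B3LYP-D3(BJ)/def2-SVP gave them, the barrier in electronic energy above the separated molecules in the gas phase is 36.1 kcal/mol at B3LYP-D3(BJ)/def2-SVP, 45.1 kcal/mol at M06-2X/def2-TZVP and 45.9 kcal/mol at ωB97M-V/def2-TZVP. The blind forecast of 18.0 kcal/mol for the barrier in electronic energy above the separated molecules at ωB97M-V/def2-TZVP//B3LYP-D3(BJ)/def2-SVP in the gas phase lies 27.9 kcal/mol under the calculated value.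

What does the climb pay for? The 18.7 kcal/mol of electronic energy to distort partner A, the 37.7 kcal/mol of electronic energy to distort partner B and the electronic interaction energy of -20.3 kcal/mol between them add up to the barrier of 36.1 kcal/mol in electronic energy above the separated molecules at B3LYP-D3(BJ)/def2-SVP in the gas phase. Of the two partners, the electronic distortion energy of partner B at B3LYP-D3(BJ)/def2-SVP in the gas phase, 37.7 kcal/mol, is larger than that of partner A, 18.7 kcal/mol.

Next come the frontier orbitals of the two molecules. The calculation places the HOMO of partner A at -5.6 eV at B3LYP-D3(BJ)/def2-SVP and the LUMO of partner A at -1.3 eV at B3LYP-D3(BJ)/def2-SVP. For the other molecule it has the HOMO of partner B at -6.7 eV at B3LYP-D3(BJ)/def2-SVP and the LUMO of partner B at 1.5 eV at B3LYP-D3(BJ)/def2-SVP. Across the two possible pairings, the gap from the HOMO of partner A to the LUMO of partner B at B3LYP-D3(BJ)/def2-SVP, 7.0 eV, is larger than the gap from the HOMO of partner B to the LUMO of partner A at B3LYP-D3(BJ)/def2-SVP, 5.4 eV.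

Now the geometry. Five of the six named atoms, C8, H8, N4, C1 and C2, form the ring of the transition state, and the bond C2-N3 lies outside that ring. What does the bond that breaks look like? The computed path has C8-H8 at 1.11 Å at the reactant end of the path, then C8-H8 at 1.44 Å at the transition state. The forecast of 1.30 Å for C8-H8 is 0.14 Å shorter than the calculated value. On the receiving side the optimised structure has N4-H8 at 1.28 Å, then N4-H8 at 1.02 Å at the product end of the path. For the new carbon-carbon bond the calculation has C8-C2 at 2.37 Å at the transition state, then C8-C2 at 1.53 Å at the product end of the path. The blind forecast of 2.25 Å for C8-C2 at the transition state is 0.12 Å shorter than the calculated value and counts as a hit.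

Bonding and charge come next, and by bond order is meant the Wiberg bond order in the IAO basis, by charge the IAO charge, at B3LYP-D3(BJ)/def2-SVP. At the transition state the two molecules carry a net charge of 0.02 e on partner A at the transition state and a net charge of -0.02 e on partner B at the transition state. Atom by atom, the travelling hydrogen has a charge of 0.11 e on H8 at the reactant end of the path, then a charge of 0.22 e on H8 at the transition state. The carbon it departs from has a charge of 0.29 e on C8 at the reactant end of the path, then a charge of 0.22 e on C8 at the transition state. By these charges C8 becomes less positive, so the forecaster's picture of an incipient carbocation does not hold. The carbon at the other end of the new bond has a charge of -0.12 e on C2 at the reactant end of the path, then a charge of -0.06 e on C2 at the transition state. The receiving nitrogen has a charge of -0.30 e on N4 at the reactant end of the path, then a charge of -0.30 e on N4 at the transition state.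

Which atoms move in the motion across the top? The transition state has a single imaginary frequency of 1704i cm-1. Of the stretching of the three forming and breaking bonds in the imaginary mode, C8-H8 makes up 52%. Of the stretching of the three forming and breaking bonds in the imaginary mode, N4-H8 makes up 48%. Of the stretching of the three forming and breaking bonds in the imaginary mode, C8-C2 makes up 0%.

For the three bonds that form or break, the calculation has C8-C2 with a bond order of 0.28 at the transition state, N4-H8 with a bond order of 0.46 and C8-H8 with a bond order of 0.38. Along the chain of partner A it has C2-N3 with a bond order of 1.44, C2-C1 with a bond order of 1.45 and N4-C1 with a bond order of 1.47. How far has each bond come? C8-C2 has covered 29% of the way to its product bond order. N4-H8 has covered 54% of the way to its product bond order, and C8-H8 has covered 58% of the way to its product bond order. Along the path the bonds change in one stage. The three forming and breaking bonds have made 47% of their change in bond order on average at the transition state. On the look of the transition state, the blind forecast that the transition state would be central holds: the saddle point is central.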